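Start with what sits at the reacting atoms of `Cl[C:2](=[CH2:5])[CH:1]=[O:7]`. C2 carries a chlorine and two carbon neighbours: the methylene end C5, held by a double bond, and C1, the aldehyde carbon, which bears one hydrogen and is double-bonded to O7. C5 carries two hydrogens. The partner, `C1[CH:9]=[CH:4]1`, is a ring of three carbons: C4 and C9 are joined by the double bond, each bears one hydrogen, and the third ring atom is an unlabelled methylene carbon bonded to both. The whole step as drawn is `Cl[C:2](=[CH2:5])[CH:1]=[O:7].C1[CH:9]=[CH:4]1>>Cl[C:2]1=[CH:1][O:7][C@H:4]2C[C@H:9]2[CH2:5]1`. As drawn, from left to right, this step is a hetero-Diels-Alder reaction of a heterodiene with an alkene. The four atoms of the heterodiene run in a chain, O7, C1, C2, C5, and the two ends of that chain are the atoms that take on new partners. Two bonds form: C5-C9 and O7-C4. Inside the chain, C5-C2 drops to a single bond, C1-O7 drops to a single bond, and C2-C1 rises to a double bond. In the partner, C9-C4 drops to a single bond. At the saddle point the reacting atoms form a ring of six atoms, and the shape is exo. The product, `Cl[C:2]1=[CH:1][O:7][C@H:4]2C[C@H:9]2[CH2:5]1`, has a new ring through O7, C4, C9, C5, C2 and C1, and this ring shares C4 and C9 with the ring of three carbons. O7 is now an ether oxygen linking C1 to C4, C5 is a methylene carbon between C2 and C9, and the chlorine is still on C2. Barriers from the separated molecules, in electronic energy, in the gas phase, on geometries optimised at B3LYP-D3(BJ)/def2-SVP. This step's barrier is 14.5 kcal/mol at M06-2X/def2-TZVP and 14.9 kcal/mol at ωB97M-V/def2-TZVP: it moves by +0.4 kcal/mol. The class's own record, 153 steps computed alike: a median move of +0.4 kcal/mol, eight of ten from 0.0 kcal/mol to +0.8 kcal/mol: this step lies inside that span. A small median move, +0.4 kcal/mol: on a next step of this class computed alike allow for 0.4 kcal/mol around the barrier at M06-2X/def2-TZVP with the median added: so near the sum came to the barrier at ωB97M-V/def2-TZVP in eight of ten or more of these steps. Held against this step: the sum, 14.9 kcal/mol, lies 0.0 kcal/mol from the barrier at ωB97M-V/def2-TZVP, 14.9 kcal/mol: inside the allowance.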